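`Fc1ccc(C(c2ccc(F)cc2)[S@H+:9][SiH2-:3])cc1`

The bonds to watch are Si3-H9, which has to be made, and S9-H9, which has to be broken, in the step drawn as `Fc1ccc(C(c2ccc(F)cc2)[S@H+:9][SiH2-:3])cc1>>Fc1ccc(C(c2ccc(F)cc2)[S:9][SiH3:3])cc1`. As drawn, from left to right, this step is a shift of a hydrogen from sulfur to silicon in the Lewis adduct of a silylene with a single thiol molecule, the second half of the insertion into the S-H bond, computed in the gas phase.

Start with the left side. The reactant is a single molecule built on one central carbon, which carries a hydrogen, two benzene rings and S9. Each ring has a fluorine para to that central carbon. S9 has three partners: the central carbon, Si3 and H9. It is a three-connected sulfur and wears a formal plus charge. H9 is the sole hydrogen on S9. Si3 has S9 and two hydrogens of its own, and it wears a formal minus charge. The two formal charges sit on neighbouring atoms, with H9 on the positive one.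

Turn to the right side. The product is again a single molecule, this time drawn as neutral, with a formal charge on neither S9 nor Si3. S9 is a two-connected sulfur, bonded to the central carbon and to Si3, and it bears a hydrogen nowhere. Si3 has three hydrogens, and H9 is one of them.

Read against the left side, one new bond forms, Si3-H9, and one bond breaks, S9-H9. H9 passes from S9 to the neighbouring Si3, across a single link between two atoms joined on both sides of the arrow.

The geometries come from B3LYP-D3(BJ)/def2-SVP and stay the same at both levels; the comparison is of electronic energies in the gas phase; each reaction energy is taken between the reactant and the product, each at its lowest located minimum. The reaction energy of this step is -45.1 kcal/mol at B3LYP-D3(BJ)/def2-SVP, -46.3 kcal/mol at ωB97M-V/def2-TZVP; the shift is -1.2 kcal/mol. Within the class, over 141 counted steps, the shift has a median of -1.7 kcal/mol, eight of ten from -2.5 kcal/mol to -0.9 kcal/mol; this step is among those counted and lies inside that span. For a further step in this class, the class's rule gives that step's reaction energy at ωB97M-V/def2-TZVP as the one at B3LYP-D3(BJ)/def2-SVP less 1.7 kcal/mol, give or take 0.8 kcal/mol, that span's farthest reach from its median; the margin is on the shift between the two levels alone, not on how accurate either level is. Worked on this step, -45.1 kcal/mol less 1.7 kcal/mol makes -46.8 kcal/mol, where ωB97M-V/def2-TZVP gives -46.3 kcal/mol; the two values lie 0.5 kcal/mol apart, inside the margin; without the median shift the two values lie 1.2 kcal/mol apart.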